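`COC(=O)C[C:2]1=[CH:1][CH:8]=[CH:5][C@:3]1(C)[CH:6]=O`

The formyl carbon C6 is bonded to C3, a saturated carbon of a five-membered ring that also bears a methyl group, and the ring neighbour C2 carries a methylene group leading to a methyl ester, as drawn in `COC(=O)C[C:2]1=[CH:1][CH:8]=[CH:5][C@:3]1(C)[CH:6]=O>>COC(=O)C[C@@:2]1([CH:6]=O)[CH:1]=[CH:8][CH:5]=[C:3]1C`. C2 is double-bonded to C1, and C8 is double-bonded to C5. The drawing demands that C6-C2 forms and C6-C3 breaks. Of the ring bonds, C2-C1 and C8-C5 drop to single bonds, and C1-C8 and C3-C5 rise to double bonds. The methyl group stays on C3 and the ester chain stays on C2.

As drawn, from left to right, this step is a [1,5]-sigmatropic shift of an acyl group around a cyclopentadiene ring.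

The forecaster reasoned that a carbonyl-bearing group should shift around this ring with greater ease than a plain alkyl group or a hydrogen. It reasoned that the trigonal migrating carbon could let its carbonyl pi system interact with the ring pi system at a bridged transition state. The forecaster judged the formyl group to be the smallest acyl group. It expected the methyl and methylene groups beside the quaternary centre to raise the energy of the starting material slightly. The barrier should therefore stay beneath what a simple alkyl migration would demand.

For the two ends of the step, the forecaster reasoned that each isomer had one alkyl substituent on a ring alkene carbon and one on the saturated ring carbon. It expected the formyl group to stay out of conjugation on both sides. The ester chain next to the formyl group should cost a little energy, and the alkene substitution pattern should give a little back. The two isomers would then be nearly equal in energy, with the product marginally the lower.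

For what comes next, the level is ωB97M-V/def2-TZVP//B3LYP-D3(BJ)/def2-SVP in the gas phase and the energies are given in electronic energy, unless something else is named; a barrier is counted from the reactant at its lowest located minimum. The climb to the saddle point comes out as a 14.1 kcal/mol barrier in electronic energy above the reactant at its lowest located minimum at ωB97M-V/def2-TZVP//B3LYP-D3(BJ)/def2-SVP in the gas phase. The blind forecast of 23.0 kcal/mol for the barrier in electronic energy above the reactant at its lowest located minimum at ωB97M-V/def2-TZVP//B3LYP-D3(BJ)/def2-SVP in the gas phase came out 8.9 kcal/mol too high.

With zero-point energy the calculation has a 12.7 kcal/mol barrier in electronic energy with zero-point energy above the reactant at its lowest located minimum at ωB97M-V/def2-TZVP//B3LYP-D3(BJ)/def2-SVP in the gas phase. Enthalpy gives a 12.7 kcal/mol barrier in enthalpy above the reactant at its lowest located minimum at ωB97M-V/def2-TZVP//B3LYP-D3(BJ)/def2-SVP in the gas phase. In free energy the harmonic treatment gives a 12.0 kcal/mol barrier in free energy (harmonic, 1 atm) above the reactant at its lowest located minimum at ωB97M-V/def2-TZVP//B3LYP-D3(BJ)/def2-SVP in the gas phase. Treating the low modes after Grimme gives a 12.5 kcal/mol barrier in free energy (low modes after Grimme, 1 atm) above the reactant at its lowest located minimum at ωB97M-V/def2-TZVP//B3LYP-D3(BJ)/def2-SVP in the gas phase. The standard state of a free energy for dissolved species is a reference concentration of unit molarity, whereas a gas refers to a reference pressure. Referred to that state, the harmonic treatment gives a 12.0 kcal/mol barrier in free energy (harmonic, 1 M) above the reactant at its lowest located minimum at ωB97M-V/def2-TZVP//B3LYP-D3(BJ)/def2-SVP in the gas phase. The Grimme treatment then gives a 12.5 kcal/mol barrier in free energy (low modes after Grimme, 1 M) above the reactant at its lowest located minimum at ωB97M-V/def2-TZVP//B3LYP-D3(BJ)/def2-SVP in the gas phase.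

Across the same geometries, the barrier in electronic energy above the reactant at its lowest located minimum in the gas phase, always with the saddle point and the minima on both sides as optimised at B3LYP-D3(BJ)/def2-SVP, comes to 14.5 kcal/mol at B3LYP-D3(BJ)/def2-SVP, 13.4 kcal/mol at M06-2X/6-31G(d), 10.4 kcal/mol at PBE0-D3(BJ)/def2-TZVP, 13.8 kcal/mol at ωB97X-D/def2-TZVP and 14.1 kcal/mol at ωB97M-V/def2-TZVP. Set against the geometry's own level, in electronic energy in the gas phase, the change from B3LYP-D3(BJ)/def2-SVP to M06-2X/6-31G(d)//B3LYP-D3(BJ)/def2-SVP lowers the barrier, counted from the reactant at its lowest located minimum, by 1.1 kcal/mol. In electronic energy in the gas phase, the change from B3LYP-D3(BJ)/def2-SVP to PBE0-D3(BJ)/def2-TZVP//B3LYP-D3(BJ)/def2-SVP lowers the barrier, counted from the reactant at its lowest located minimum, by 4.1 kcal/mol. In electronic energy in the gas phase, the change from B3LYP-D3(BJ)/def2-SVP to ωB97X-D/def2-TZVP//B3LYP-D3(BJ)/def2-SVP moves the barrier, counted from the reactant at its lowest located minimum, by 0.7 kcal/mol, which counts as about the same.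

The step has a reaction energy of -2.3 kcal/mol in electronic energy between the minima at the two ends of the path at ωB97M-V/def2-TZVP//B3LYP-D3(BJ)/def2-SVP in the gas phase. It also shows a reaction energy of -2.5 kcal/mol in electronic energy between the minima at the two ends of the path at B3LYP-D3(BJ)/def2-SVP in the gas phase. It likewise shows a reaction energy of -0.8 kcal/mol in electronic energy between the separate, relaxed molecules of the two sides at ωB97M-V/def2-TZVP//B3LYP-D3(BJ)/def2-SVP in the gas phase. The blind forecast of -1.0 kcal/mol for the reaction energy in electronic energy between the separate, relaxed molecules of the two sides at ωB97M-V/def2-TZVP//B3LYP-D3(BJ)/def2-SVP in the gas phase came out 0.2 kcal/mol too low, which counts as a hit.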